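I start with what is drawn. The diene is `C/[CH:5]=[CH:9]/[CH:4]=[CH:1]/C#N`. Its four reacting carbons run C5, C9, C4, C1. A methyl group sits on C5. A cyano group sits on C1. The partner is `N#C[CH:7]=[CH2:2]`. Its C7 bears a cyano group, and C2 is a plain methylene end.

Next, the bonds. C5-C7 forms. C1-C2 forms. C9-C4 rises to a double bond. C5-C9 drops to a single bond, C4-C1 drops to a single bond, and C7-C2 drops to a single bond. The result is `C[C@H]1C=C[C@@H](C#N)C[C@H]1C#N`, a cyclohexene with three substituents. The reacting atoms form a ring of six atoms at the transition state, and the approach is endo.

How high is the climb? The forecaster reasoned that two cyano-bearing partners make a poor electronic pairing. It thought that the methyl group on C5 would donate only weakly. The forecaster expected no strong push from one partner to the other, so the barrier should sit above that of an activated cycloaddition. For the reaction energy, the forecaster reasoned that two pi bonds would be traded for two sigma bonds. It expected some offset from conjugation lost between the diene and its cyano group.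

Now I need a convention before any energy: barriers are counted from the separated molecules; unless something else is named they are given in electronic energy, in the gas phase, at ωB97M-V/def2-TZVP//B3LYP-D3(BJ)/def2-SVP. With that fixed, I find a barrier in electronic energy above the separated molecules at ωB97M-V/def2-TZVP//B3LYP-D3(BJ)/def2-SVP in the gas phase that comes to 19.7 kcal/mol. The blind forecast of 23.0 kcal/mol for the barrier in electronic energy above the separated molecules at ωB97M-V/def2-TZVP//B3LYP-D3(BJ)/def2-SVP in the gas phase came out 3.3 kcal/mol too high. On the energy of the whole step: the blind forecast of -40.0 kcal/mol for the reaction energy in electronic energy between the separate, relaxed molecules of the two sides at ωB97M-V/def2-TZVP//B3LYP-D3(BJ)/def2-SVP in the gas phase came out 1.3 kcal/mol too high, which counts as a hit.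

The same saddle point carries other numbers. I keep the geometries and change the level: on the geometries optimised at B3LYP-D3(BJ)/def2-SVP, the saddle point's and those of the minima on both sides, the barrier in electronic energy above the separated molecules in the gas phase comes to 14.1 kcal/mol at B3LYP-D3(BJ)/def2-SVP, 13.8 kcal/mol at B3LYP-D3(BJ)/6-31G(d), 17.4 kcal/mol at B3LYP-D3(BJ)/def2-TZVP, 19.3 kcal/mol at ωB97X-D/6-311+G(d,p) and 19.7 kcal/mol at ωB97M-V/def2-TZVP. I take the shifts one at a time. Going from B3LYP-D3(BJ)/def2-SVP to B3LYP-D3(BJ)/6-31G(d)//B3LYP-D3(BJ)/def2-SVP, in electronic energy in the gas phase, moves the barrier, counted from the separated molecules, by 0.3 kcal/mol, which counts as about the same. Going from B3LYP-D3(BJ)/def2-SVP to B3LYP-D3(BJ)/def2-TZVP//B3LYP-D3(BJ)/def2-SVP, in electronic energy in the gas phase, raises the barrier, counted from the separated molecules, by 3.2 kcal/mol. Going from B3LYP-D3(BJ)/def2-SVP to ωB97X-D/6-311+G(d,p)//B3LYP-D3(BJ)/def2-SVP, in electronic energy in the gas phase, raises the barrier, counted from the separated molecules, by 5.1 kcal/mol.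

The medium comes at the end. For toluene, going from the gas phase to a conductor-like polarizable continuum model of toluene at B3LYP-D3(BJ)/def2-SVP, in electronic energy, moves the barrier, counted from the separated molecules, by 0.1 kcal/mol, which counts as about the same. With the other toluene model, going from the gas phase to the SMD (solvation model based on density) continuum model of toluene at B3LYP-D3(BJ)/def2-SVP, in electronic energy, moves the barrier, counted from the separated molecules, by 0.8 kcal/mol, which counts as about the same. For acetonitrile, going from the gas phase to a conductor-like polarizable continuum model of acetonitrile at B3LYP-D3(BJ)/def2-SVP, in electronic energy, moves the barrier, counted from the separated molecules, by 0.2 kcal/mol, which counts as about the same. And finally, going from the gas phase to the SMD (solvation model based on density) continuum model of acetonitrile at B3LYP-D3(BJ)/def2-SVP, in electronic energy, moves the barrier, counted from the separated molecules, by 0.4 kcal/mol, which counts as about the same.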